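Student: In `C[CH-:4]/[NH+:2]=[N:3]/[CH2:9][CH3:8]>>C[CH:4]([NH:2][N:3]=[CH2:9])[CH3:8]` a methyl group seems to wander from one carbon to another. How does that look along the path, and how high is the climb?

Tutor: Begin with the ring of atoms in which the bonds change. Going round, it runs C4, N2, N3, C9, C8, and at the transition state these reacting atoms form a ring of five. In the reactant `C[CH-:4]/[NH+:2]=[N:3]/[CH2:9][CH3:8]` four of the five links are already bonds as drawn: C4 is bonded to N2, N2 to N3, N3 to C9, and C9 to the methyl carbon C8. The fifth link is missing. C4 carries the formal negative charge and N2 the formal positive one.

Now compare with the product `C[CH:4]([NH:2][N:3]=[CH2:9])[CH3:8]`. The methyl carbon C8 has left C9 and sits on C4: C8-C9 breaks, and C4-C8 forms. The formal charges are gone. C9 has become a terminal methylene end, and C9-N3 rises to a double bond, while N2 and N3, drawn double in the reactant, are drawn single in the product.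

That leaves things the drawings cannot tell. Where do the atoms stand at the two ends of the stretch in which the bonds change? Where in that stretch does the transition state lie? Which of the two carbon-carbon bonds has come further there? How high is the barrier?

Two conventions, so that the numbers can be read. For how far a bond has changed, the bond orders are of Wiberg's kind, in the IAO basis. For the energies, unless something else is named, an energy here is an electronic energy at B3LYP-D3(BJ)/def2-SVP in the gas phase, and a barrier is counted from the minimum at the reactant end of the path.

Look at the methyl carbon and its two partners near the reactant end. 3% into the stretch of the path in which the bonds change, the electronic energy at B3LYP-D3(BJ)/def2-SVP in the gas phase stands at 43.6 kcal/mol above the minimum at the reactant end of the path; C4-C8 is 2.69 Å long (bond order 0.03), C8-C9 is 1.79 Å long (0.90).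

Next, the saddle point itself. In the calculation, the transition state lies at 40% of the stretch of the path in which the bonds change. On the two carbon-carbon bonds there, C8-C9 is further along than C4-C8 at the transition state. Each bond also has its own midpoint: C8-C9 is half changed at 36% of the stretch of the path in which the bonds change, and C4-C8 is half changed at 51% of that stretch. As for the form of the whole journey, the path has a single stage.

How high is the top? The path's own level yields a barrier in electronic energy above the minimum at the reactant end of the path at B3LYP-D3(BJ)/def2-SVP in the gas phase that comes to 64.8 kcal/mol. A single-point energy on the same geometries gives a barrier in electronic energy above the minimum at the reactant end of the path at ωB97M-V/def2-TZVP//B3LYP-D3(BJ)/def2-SVP in the gas phase that comes to 63.4 kcal/mol.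

Finally, look at the same three carbons near the product end, and ask how long each contact of C8 now is and what the energy is there. 97% into the stretch of the path in which the bonds change, the electronic energy at B3LYP-D3(BJ)/def2-SVP in the gas phase stands at 23.6 kcal/mol above the minimum at the reactant end of the path; C4-C8 is 1.90 Å long (bond order 0.90), C8-C9 is 2.67 Å long (0.02).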